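Which bonds change between the two sides of this step, and what sits at the atoms that react?

Let us read the step from its drawing, `C1CC12[CH:4]=[CH:9][CH:8]=[CH:2]2.c1ccc([CH:6]=[S:3])cc1>>c1ccc([C@@H:6]2[C@H:4]3C4(CC4)[C@H:2]([CH:8]=[CH:9]3)[S:3]2)cc1`, one atom at a time.

As drawn, from left to right, this step is a hetero-Diels-Alder reaction of a diene with a thiocarbonyl compound.

Start with the groups. C6 carries a phenyl group and one hydrogen, and it is doubly bonded to the sulfur S3, which has no other neighbour. In the diene, C4 and C2 are the two ends, and each carries one hydrogen. Next to both ends stands the same unlabelled carbon, which also belongs to a three-membered carbon ring.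

That unlabelled carbon completes the five-membered ring of the diene, whose other members are C4, C9, C8 and C2. The double bonds of this ring lie between C4 and C9 and between C8 and C2, with C9 and C8 as the inner carbons.

The right-hand side is a single molecule. The new bond C4-C6 joins one diene end to the carbon that bears the phenyl group, and the new bond C2-S3 joins the other end to the sulfur. These two bonds close a six-membered ring of C4, C6, S3, C2, C8 and C9. The unlabelled carbon now forms a one-atom bridge between C4 and C2 across that ring, and the three-membered ring is attached at this bridge.

No atom loses a partner. C4-C9 drops to a single bond, C8-C2 drops to a single bond, and C6-S3 drops to a single bond. C9-C8 rises to a double bond.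

The comparison is of electronic energies in the gas phase; a reaction energy is the difference between the separate, relaxed molecules of the two sides; both levels are run on one set of geometries, from B3LYP-D3(BJ)/def2-SVP.

This step's reaction energy reads -22.1 kcal/mol at B3LYP-D3(BJ)/def2-SVP and -26.6 kcal/mol at ωB97M-V/def2-TZVP; the shift is -4.5 kcal/mol.

Within the class, over 160 counted steps, shifts run from -5.9 kcal/mol to -1.6 kcal/mol in eight cases of ten, with a median of -3.8 kcal/mol; this step, one of those counted, lies inside that span.

As to a further step of the class, its reaction energy at B3LYP-D3(BJ)/def2-SVP less 3.8 kcal/mol stands for the one at ωB97M-V/def2-TZVP, with a margin of 2.2 kcal/mol (how far that span reaches from its median); what the margin covers is the shift's spread among the counted steps, not the error of either level; 2.2 kcal/mol of margin on a median of 3.8 kcal/mol is more than half: what carries to a further step is the direction of the shift more than its size.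

This step by the rule: -22.1 kcal/mol less 3.8 kcal/mol comes to -25.9 kcal/mol; at ωB97M-V/def2-TZVP the calculation gives -26.6 kcal/mol, a gap of 0.7 kcal/mol, inside the margin; taken over unchanged, the value at B3LYP-D3(BJ)/def2-SVP would lie 4.5 kcal/mol from the one at ωB97M-V/def2-TZVP.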